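Start with what sits at the reacting atoms in `CC[C:2](/[CH:6]=[N:5]/c1ccc(C(C)=O)cc1)=[N+:1]=[N-:4]>>CC[c:2]1[cH:6][n:5](-c2ccc(C(C)=O)cc2)[n:4][n:1]1`. The step drawn here, read from left to right, is a ring closure of an alpha-diazoimine to a 1,2,3-triazole.

On the left, what do you have? An open chain. Carbon C2 carries an ethyl group and a diazo group, with N1 bonded to C2 and N4 at the outer end of the diazo group. N1 bears a formal plus charge and N4 a formal minus charge. C2 is also bonded to C6, a carbon with one hydrogen, and C6 carries a double bond to N5, the imine nitrogen. On N5 you find a para-acetylphenyl group: a benzene ring with an acetyl group opposite the nitrogen.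

And on the right? There stands `CC[c:2]1[cH:6][n:5](-c2ccc(C(C)=O)cc2)[n:4][n:1]1`, a neutral molecule with a five-membered ring. Which atoms make up that ring? You meet C2, C6, N5, N4 and N1 in that sequence. In this triazole, C2 carries the ethyl group and N5 the para-acetylphenyl group.

Which bond is new? N5-N4 forms between the imine nitrogen and the outer diazo nitrogen, and it closes the ring. Which bonds are gone? None is drawn as broken. Write the ring with alternating single and double bonds, and N5-C6 and C2-N1 each drop to a single bond, while C6-C2 gains double-bond character. Now count neighbours. N4 had N1 alone on the left and has two on the right, N1 and N5. N5 ends with three: C6, N4 and a carbon of the benzene ring. The formal charges on N1 and N4 are gone in the product.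

Each reaction energy is taken between the minima at the two ends of the path; electronic energies in the gas phase are used throughout; the two levels differ in how the energy is computed, not in the structures: the geometries are those of B3LYP-D3(BJ)/def2-SVP. This step's reaction energy is -18.9 kcal/mol at B3LYP/def2-SVP and -19.7 kcal/mol at B3LYP-D3(BJ)/def2-SVP; the shift is -0.8 kcal/mol. Among the 39 steps counted for this class, the same change of level shifts the reaction energy by -0.9 kcal/mol in the median, by -1.2 kcal/mol to -0.8 kcal/mol in eight of ten; this step is not among those counted; it lies at the upper end of that span. Given a further step of the class, the class's rule gives that step's reaction energy at B3LYP-D3(BJ)/def2-SVP as the one at B3LYP/def2-SVP less 0.9 kcal/mol, give or take 0.3 kcal/mol, as far as that span reaches from the median; the margin is on the shift between the two levels alone, not on how accurate either level is. This step by the rule: -18.9 kcal/mol less 0.9 kcal/mol comes to -19.8 kcal/mol; the calculation at B3LYP-D3(BJ)/def2-SVP has -19.7 kcal/mol, 0.1 kcal/mol away, inside the margin; if the 0.9 kcal/mol is left out, the gap comes to 0.8 kcal/mol.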